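Look at what sits on the reacting atoms. In `Clc1ccc([C:7]#[N+:6][S-:8])cc1` you see a chain of three atoms: C7 carries the chlorophenyl ring, N6 stands in the middle with a formal positive charge, and S8 ends the chain with a formal negative charge. In `COC(=O)[CH:3]=[CH2:1]` you see two alkene carbons: C1 is a bare methylene end, and C3 carries the ester group.

What can these two molecules do? Each end of the chain can bond to one alkene carbon, so two ways of joining lie open. On the path named substituted carbon at carbon, C7-C3 forms, S8-C1 forms, C7-N6 drops from a triple to a double bond, and C3-C1 drops to a single bond. You can write that step as `Clc1ccc([C:7]#[N+:6][S-:8])cc1.COC(=O)[CH:3]=[CH2:1]>>COC(=O)[C@H:3]1[C:7](c2ccc(Cl)cc2)=[N:6][S:8][CH2:1]1`. On the path named substituted carbon at sulfur, the pairs swap: C7-C1 forms, S8-C3 forms, C7-N6 again drops to a double bond, and C1-C3 drops to a single bond. That step gives `COC(=O)[C@H:3]1[CH2:1][C:7](c2ccc(Cl)cc2)=[N:6][S:8]1`. Either product holds a five-membered ring. The ester group ends up on a ring carbon bonded to C7 in the first product and on a ring carbon bonded to S8 in the second.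

Which pairing should come with the lower barrier? The forecaster reasoned that the filled orbital of the chain would have its largest lobe on S8. It reasoned that the empty orbital of the alkene would have its largest lobe on C1. The forecaster argued that conjugation with the ester group would push that lobe toward C1. The forecaster expected that the best overlap would pair S8 with C1 and that C7 would close onto C3. The forecaster expected that the substituted carbon at carbon path would have the lower barrier. The forecaster reasoned that the substituted carbon at sulfur path would pay for mismatched lobes. The forecaster guessed a size for the gap as well.

Now the energies. What follows is electronic energy at ωB97M-V/def2-TZVP on geometries from B3LYP-D3(BJ)/def2-SVP in the gas phase wherever nothing else is named, with each barrier counted from the separated molecules. Take the direction of the gap: the blind forecast that the substituted carbon at carbon path would have the lower barrier holds: the barrier in electronic energy above the separated molecules at ωB97M-V/def2-TZVP//B3LYP-D3(BJ)/def2-SVP in the gas phase on the substituted carbon at carbon path, 4.0 kcal/mol, is lower than that on the substituted carbon at sulfur path, 5.3 kcal/mol. The blind forecast of 2.5 kcal/mol for the gap by which the substituted carbon at carbon path would lie below the other, both barriers taken in electronic energy above the separated molecules at ωB97M-V/def2-TZVP//B3LYP-D3(BJ)/def2-SVP in the gas phase, came out 1.2 kcal/mol too large, which counts as a hit.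

In the calculation, the substituted carbon at carbon path is favoured over the substituted carbon at sulfur path, of the paths computed, and the barrier in electronic energy above the separated molecules at ωB97M-V/def2-TZVP//B3LYP-D3(BJ)/def2-SVP in the gas phase of the substituted carbon at sulfur path lies 1.3 kcal/mol above that of the substituted carbon at carbon path.

What do the two saddle points look like? Both have the ester carbonyl group s-cis to the reacting C3-C1 double bond. Charges are IAO charges and bond orders are Wiberg bond orders in the IAO basis, at B3LYP-D3(BJ)/def2-SVP. How far along the path do they stand? The transition state is early in both paths. Now take the new bonds one path at a time: C7-C3 has covered 26% of the way to its product bond order at the transition state of the substituted carbon at carbon path, and S8-C1 has covered 36% of the way to its product bond order. Turn to the substituted carbon at sulfur path: C7-C1 has covered 28% of the way to its product bond order at the transition state of the substituted carbon at sulfur path, and S8-C3 has covered 21% of the way to its product bond order.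

Where does the charge sit at these saddle points? Begin at the aryl-bearing carbon: the charge on C7 at the transition state of the substituted carbon at carbon path, 0.12 e, and that at the transition state of the substituted carbon at sulfur path, 0.11 e, are about the same. Move to the other end of the chain: the charge on S8 at the transition state of the substituted carbon at carbon path, 0.10 e, is more positive than that at the transition state of the substituted carbon at sulfur path, 0.07 e. The alkene carbons carry -0.23 e on C3 at the transition state of the substituted carbon at carbon path and -0.25 e on C1. Across the fork, the same two carbons carry -0.18 e on C3 at the transition state of the substituted carbon at sulfur path and -0.28 e on C1.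

And the two products? The reaction energy in electronic energy between the separate, relaxed molecules of the two sides at ωB97M-V/def2-TZVP//B3LYP-D3(BJ)/def2-SVP in the gas phase on the substituted carbon at sulfur path, -52.4 kcal/mol, is lower than that on the substituted carbon at carbon path, -50.3 kcal/mol.

Last, how far does the gap hang on the method? In the calculation, the barrier in electronic energy above the separated molecules at B3LYP-D3(BJ)/def2-SVP in the gas phase on the substituted carbon at carbon path, 0.2 kcal/mol, and that on the substituted carbon at sulfur path, 0.7 kcal/mol, are about the same.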